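`O=[c:6]1[o:1][c:9](-c2cccc(-c3ccncc3)c2)[n:8][s:5]1`

Let us begin with what we can read off the board. C6 carries the exocyclic carbonyl oxygen and sits between O1 and S5 in a five-membered ring. C9 carries the aryl ring with its pyridyl group and sits between O1 and N8, and N8 is joined to S5. We write the step out in full: `O=[c:6]1[o:1][c:9](-c2cccc(-c3ccncc3)c2)[n:8][s:5]1>>O=[C:6]=[O:1].c1cc(-c2ccncc2)cc([C:9]#[N+:8][S-:5])c1`. On the right we have `O=[C:6]=[O:1]`, which holds C6 and O1, and `[S-:5][N+:8]#[C:9]c1cccc(-c2ccncc2)c1`, with C9, N8 and S5 in a row, a formal positive charge on N8 and a formal negative charge on S5. Two bonds break as drawn, C9-O1 and S5-C6, and C6-O1 rises to a double bond while C9-N8 rises to a triple bond.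

As drawn, from left to right, this step is a loss of carbon dioxide from a 1,3,4-oxathiazol-2-one to a nitrile sulfide.

So what would one expect from the structures alone? The forecaster judged S5-C6 to be the weak bond and C9-O1 the strong one. It reasoned that S5-C6 would stretch first and that C9-O1 would let go only once the nitrogen-sulfur fragment had begun to look like a nitrile sulfide. The forecaster judged the step to be thermally demanding and named a figure for its barrier. It reasoned that carbon dioxide would pay back the cost only once both bonds had let go. It concluded that the transition state should lie central on the way and that the path should run in two stages through one transition state. Those stages would be sulfur-carbon cleavage and then carbon-oxygen cleavage.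

Now we walk the path from the reactant end, and we need two conventions on the board. Energies first: barriers are counted from the minimum at the reactant end of the path; unless something else is named they are given in electronic energy, in the gas phase, at B3LYP-D3(BJ)/def2-SVP. For the bonds, by bond order is meant the Wiberg bond order in the IAO basis, by charge the IAO charge.

Let us keep our eyes on C9-O1 and S5-C6: 27% into the stretch of the path in which the bonds change, the electronic energy at B3LYP-D3(BJ)/def2-SVP in the gas phase stands at 26.6 kcal/mol above the minimum at the reactant end of the path; C9-O1 is 1.78 Å long (bond order 0.61), S5-C6 is 2.02 Å long (0.76).

Where on this stretch does the transition state come? The transition state comes at 49% of the stretch of the path in which the bonds change. The blind forecast that the transition state would be central does not hold: the two breaking bonds have made 62% of their change in bond order at the transition state, on average: by that measure (under 40% early, over 60% late) it is late; where it lies on the way, in per cent of the stretch, is another measure.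

How high is the pass? The calculation gives a barrier of 41.8 kcal/mol in electronic energy above the minimum at the reactant end of the path at ωB97M-V/def2-TZVP//B3LYP-D3(BJ)/def2-SVP in the gas phase. The path itself has a barrier of 34.1 kcal/mol in electronic energy above the minimum at the reactant end of the path at B3LYP-D3(BJ)/def2-SVP in the gas phase. The blind forecast of 32.0 kcal/mol for the barrier in electronic energy above the minimum at the reactant end of the path at B3LYP-D3(BJ)/def2-SVP in the gas phase came out 2.1 kcal/mol too low.

Do the two breaking bonds change together or one after the other? C9-O1 is half changed at 33% of the stretch of the path in which the bonds change, and S5-C6 is half changed at 48% of that stretch. On the sequence, the blind forecast that S5-C6 would change before C9-O1 along the path does not hold: along the path S5-C6 lags behind C9-O1. Now the shape of the path: the forecast that the path would run in two stages does not hold: the path has a single stage.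

Then we return to C9-O1 and S5-C6: 99% into the stretch of the path in which the bonds change, the electronic energy at B3LYP-D3(BJ)/def2-SVP in the gas phase stands at 19.1 kcal/mol above the minimum at the reactant end of the path; C9-O1 is 2.49 Å long (bond order 0.02), S5-C6 is 2.72 Å long (0.10). At 99% of that stretch the path is not yet at its end: the energy there lies 10.6 kcal/mol above the minimum at the product end of the path. For the whole step we find a reaction energy of 8.5 kcal/mol in electronic energy between the minima at the two ends of the path at B3LYP-D3(BJ)/def2-SVP in the gas phase. With the geometries unchanged, a better level, ωB97M-V/def2-TZVP, gives this step a reaction energy of +17.6 kcal/mol.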